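Start with what is on the page. In `N#C[C:3]#[N+:2][O-:4]` a cyano group sits on C3, C3 is triple-bonded to N2, and N2 carries O4, with a formal plus charge on N2 and a formal minus charge on O4. The partner `CC(C)/[CH:6]=[CH:1]/[N+](=O)[O-]` has a double bond between C1 and C6. C1 carries the nitro group and one hydrogen, C6 carries the isopropyl group and one hydrogen, and the two groups are drawn trans across the double bond.

The reacting ends are C3 and O4 on one side, C1 and C6 on the other, and a synthetic chemist sees two ways of joining them. One way is the nitro-bearing carbon at carbon path: C3-C1 forms and O4-C6 forms, giving `CC(C)[C@H:6]1[O:4][N:2]=[C:3](C#N)[C@@H:1]1[N+](=O)[O-]`. The other way is the nitro-bearing carbon at oxygen path: C3-C6 forms and O4-C1 forms, giving `CC(C)[C@H:6]1[C:3](C#N)=[N:2][O:4][C@@H:1]1[N+](=O)[O-]`. Either way the product has a ring of five atoms. In both, C1-C6 drops to a single bond and C3-N2 drops to a double bond, and the cyano group stays on C3. What differs between the two products is who ends up bonded to whom. In the one, C1 with its nitro group is bonded to C3, and C6 with its isopropyl group is bonded to O4. In the other, C1 is bonded to O4 and C6 is bonded to C3. For anyone planning to make one of these rings, the question is what each pairing asks of the two partners.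

The forecaster reasoned that the nitro group would drain electron density from C6 and make it the electrophilic end of the alkene. The forecaster thought that O4 would be the nucleophilic end of the chain and C3 the electrophilic end. The forecaster argued that pairing O4 with C6 and C3 with C1 would suit the two polarities, and that the rival pairing would force O4 onto the less electrophilic C1. It reasoned that O4 was the slimmer end and that C3 with its cyano group would meet the isopropyl group on C6 at a greater cost. The forecaster expected that the nitro-bearing carbon at carbon path would have the lower barrier.

Barriers are counted from the separated molecules; unless something else is named they are given in electronic energy, in the gas phase, at ωB97M-V/def2-TZVP//B3LYP-D3(BJ)/def2-SVP. On the two barriers, the blind forecast that the nitro-bearing carbon at carbon path would have the lower barrier does not hold: the barrier in electronic energy above the separated molecules at ωB97M-V/def2-TZVP//B3LYP-D3(BJ)/def2-SVP in the gas phase on the nitro-bearing carbon at carbon path, 14.1 kcal/mol, and that on the nitro-bearing carbon at oxygen path, 13.4 kcal/mol, are about the same.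

Now to the transition states. At each of them the reacting atoms form a ring of five atoms. Take the pairing of C3 with C1 and O4 with C6: the optimised structure has lengths of 2.22 Å for C3-C1 and 2.31 Å for O4-C6 at the transition state of the nitro-bearing carbon at carbon path. Then the rival pairing, C3 with C6 and O4 with C1: its optimised structure has lengths of 2.15 Å for C3-C6 and 2.34 Å for O4-C1 at the transition state of the nitro-bearing carbon at oxygen path.

Side by side, the barrier in electronic energy above the separated molecules at ωB97M-V/def2-TZVP//B3LYP-D3(BJ)/def2-SVP in the gas phase of the nitro-bearing carbon at oxygen path and that of the nitro-bearing carbon at carbon path lie 0.7 kcal/mol apart, which counts as about the same. As for naming one of them, the nitro-bearing carbon at oxygen path and the nitro-bearing carbon at carbon path lie too close to name a winner.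

What do the two saddle points look like beyond their distances? Bond orders tell how far the bonds have come, and the bond orders are of Wiberg's kind, in the IAO basis, at B3LYP-D3(BJ)/def2-SVP. The mean share of their change in bond order that the two forming bonds have made at the transition state of the nitro-bearing carbon at carbon path, 26%, and that at the transition state of the nitro-bearing carbon at oxygen path, 27%, are about the same. On where each saddle point stands along its path, the transition state is early in both paths. Each path also has a synchronicity for its pair of forming bonds, and the synchronicity at the transition state of the nitro-bearing carbon at oxygen path, 0.78, is smaller than that at the transition state of the nitro-bearing carbon at carbon path, 0.93.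

The two rings drawn above come next. The reaction energy in electronic energy between the separate, relaxed molecules of the two sides at ωB97M-V/def2-TZVP//B3LYP-D3(BJ)/def2-SVP in the gas phase on the nitro-bearing carbon at carbon path, -48.7 kcal/mol, is higher than that on the nitro-bearing carbon at oxygen path, -51.1 kcal/mol.

The final pair of numbers goes back to the barriers, and the barrier in electronic energy above the separated molecules at B3LYP-D3(BJ)/def2-SVP in the gas phase on the nitro-bearing carbon at carbon path, 10.5 kcal/mol, and that on the nitro-bearing carbon at oxygen path, 10.1 kcal/mol, are about the same.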